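What barrier does the step `CC(=O)[C:2]#[N+:7][O-:5].CC/[CH:1]=[N:8]/C>>CC[C@H:1]1[O:5][N:7]=[C:2](C(C)=O)[N:8]1C` have at each of the three levels of theory used here, and how far does it differ from level to level?

The bonds to be made are C2-N8 and O5-C1, and none of the bonds drawn has to break outright. N8-C1 drops to a single bond, and C2-N7 drops to a double bond. The step drawn here, read from left to right, is a 1,3-dipolar cycloaddition of a nitrile oxide to an imine. C2 is the carbon of the nitrile oxide `CC(=O)[C:2]#[N+:7][O-:5]` and carries the acetyl group, while O5 is its oxygen. N8 and C1 are the two ends of the double bond of the imine `CC/[CH:1]=[N:8]/C`: N8 carries the methyl group and C1 the ethyl group. In the drawn product, C1, O5, N7, C2 and N8 make up a ring of five atoms.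

At the saddle point, the reacting atoms form a ring of five atoms. This saddle point and the minima on both sides were optimised at B3LYP-D3(BJ)/def2-SVP, and each other level is a single point on those geometries. How high does the saddle point stand, and what energy separates the two sides of the step? What follows is electronic energy at B3LYP-D3(BJ)/def2-SVP in the gas phase, with each barrier counted from the separated molecules, wherever nothing else is named. The optimised saddle point stands at a barrier of 5.1 kcal/mol in electronic energy above the separated molecules at B3LYP-D3(BJ)/def2-SVP in the gas phase. For the step as a whole, the calculation finds a reaction energy that comes to -44.2 kcal/mol in electronic energy between the separate, relaxed molecules of the two sides at B3LYP-D3(BJ)/def2-SVP in the gas phase.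

What does the first single-point level give for the same saddle point? The answer is a barrier of 11.4 kcal/mol in electronic energy above the separated molecules at M06-2X/def2-TZVP//B3LYP-D3(BJ)/def2-SVP in the gas phase. With B3LYP-D3(BJ)/def2-SVP as the reference, M06-2X/def2-TZVP//B3LYP-D3(BJ)/def2-SVP gives a barrier, counted from the separated molecules, that is 6.3 kcal/mol higher, in electronic energy in the gas phase. And what does that level give for the two sides of the step? Its result is a reaction energy that comes to -46.7 kcal/mol in electronic energy between the separate, relaxed molecules of the two sides at M06-2X/def2-TZVP//B3LYP-D3(BJ)/def2-SVP in the gas phase.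

The second single-point level remains, with the same two questions. The saddle point now stands at a barrier of 10.9 kcal/mol in electronic energy above the separated molecules at ωB97X-D/def2-TZVP//B3LYP-D3(BJ)/def2-SVP in the gas phase. With B3LYP-D3(BJ)/def2-SVP as the reference, ωB97X-D/def2-TZVP//B3LYP-D3(BJ)/def2-SVP gives a barrier, counted from the separated molecules, that is 5.8 kcal/mol higher, in electronic energy in the gas phase. The two sides of the step are separated by a reaction energy that comes to -44.7 kcal/mol in electronic energy between the separate, relaxed molecules of the two sides at ωB97X-D/def2-TZVP//B3LYP-D3(BJ)/def2-SVP in the gas phase.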